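I start with what is drawn. The step reads `CC[C:8]#[N+:5][CH2-:3].C/[N:2]=[CH:6]/CCC#N>>CC[C:8]1=[N:5][CH2:3][N:2](C)[C@@H:6]1CCC#N`. C8 carries an ethyl group and is triply bonded to N5. N5 carries a formal positive charge. It is joined to C3, a methylene end with a formal negative charge. The other molecule has a double bond between N2 and C6. N2 carries a methyl group. C6 carries one hydrogen and a chain of two methylene units that ends in a cyano group.

The step drawn here, read from left to right, is a 1,3-dipolar cycloaddition of a nitrile ylide to an imine.

The reacting ends are plain to see: C8 and C3 on the nitrile ylide, C6 and N2 on the imine. Two bonds form, C8-C6 and C3-N2. C6-N2 drops to a single bond. C3-N5 is drawn as a single bond on both sides. I read the product next. It holds a five-membered ring. There C8 still carries the ethyl group and is doubly bonded to N5. C3 stands between N5 and N2. N2 still carries its methyl group, and C6 still carries the chain with its cyano group. Both formal charges are gone. That settles the drawing.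

Now I need numbers. Unless something else is named, an energy here is an electronic energy at B3LYP-D3(BJ)/def2-SVP in the gas phase and a barrier is counted from the complex of the two partners. The bond orders are of Wiberg's kind, in the IAO basis.

I keep my eye on the pair C8 and C6 and on the pair C3 and N2. 1% of the way along the stretch of the path in which the bonds change, the electronic energy at B3LYP-D3(BJ)/def2-SVP in the gas phase lies 6.5 kcal/mol above the complex of the two partners; C8-C6 measures 2.69 Å (bond order 0.07), C3-N2 measures 2.99 Å (0.04).

Where does the transition state lie? The transition state lies at 47% of the stretch of the path in which the bonds change. In the calculation, the climb to that saddle point comes out as a 10.9 kcal/mol barrier at B3LYP-D3(BJ)/def2-SVP in the gas phase, in electronic energy, above the complex of the two partners. Beside it stands an 11.4 kcal/mol barrier at ωB97M-V/def2-TZVP//B3LYP-D3(BJ)/def2-SVP in the gas phase, in electronic energy, above the complex of the two partners.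

How far have the two forming bonds come at that saddle point? Early or late is judged here by the bond orders: on average the two forming bonds have come 25% of their way at the transition state (early under 40%, late over 60%), which makes it early; the place on the way, in per cent of the stretch, is a second measure.

Do C8-C6 and C3-N2 change together or one after the other? Along the path C8-C6 and C3-N2 change together.

I go on to the same two pairs of atoms, C8 with C6 and C3 with N2. 97% of the way along the stretch of the path in which the bonds change, the electronic energy at B3LYP-D3(BJ)/def2-SVP in the gas phase lies 37.7 kcal/mol below the complex of the two partners; C8-C6 measures 1.73 Å (bond order 0.89), C3-N2 measures 1.57 Å (0.94). From the point at 97% of that stretch the energy has 16.7 kcal/mol yet to fall to the minimum at the product end of the path. The calculation gives a -54.4 kcal/mol reaction energy at B3LYP-D3(BJ)/def2-SVP in the gas phase, in electronic energy, between the minima at the two ends of the path. With the geometries unchanged, a better level, ωB97M-V/def2-TZVP, gives this step a reaction energy of -61.9 kcal/mol.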